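`CC(=O)[C:1](C)=[N+:7]=[N-:6].FC(F)[C:3]#[CH:8]`

Let us write one position on the board and leave everything else alone: C3, the inner carbon of the alkyne, and the group it carries. Four groups go there: difluoromethyl, 4-pyridyl, (methoxycarbonyl)methyl and cyanomethyl. The partner stays the same throughout, the diazo compound `CC(=O)[C:1](C)=[N+:7]=[N-:6]`, with a methyl group and an acetyl group on its carbon C1, then N7 bearing the formal plus charge, and N6 at the end bearing the formal minus charge.

We draw the difluoromethyl case in full, `CC(=O)[C:1](C)=[N+:7]=[N-:6].FC(F)[C:3]#[CH:8]>>CC(=O)[C@:1]1(C)[N:7]=[N:6][CH:8]=[C:3]1C(F)F`, and read it atom by atom. C1 bonds to C3 and N6 bonds to C8, and these two new bonds close a ring of five atoms: C1, N7, N6, C8, C3. No bond breaks as drawn. C1-N7 drops to a single bond, C3-C8 goes from triple to double, and the formal charges disappear. The hydrogen on C8 stays where it is, and C1 ends as a ring carbon carrying its methyl and acetyl groups. All four members share this drawing, and in all four the reacting atoms form that ring of five atoms at the transition state.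

What changes, then? Only the group on C3, and it stands directly on a reacting atom, right beside C1 in the new ring. In the difluoromethyl member the atom on C3 is a carbon with two fluorines and a hydrogen, and the fluorines stand two bonds from C3. With `[CH:8]#[C:3]CC(=O)OC`, the (methoxycarbonyl)methyl member, a methylene sits on C3 and carries the ester group. With `[CH:8]#[C:3]CC#N`, the cyanomethyl member, a methylene sits there too and carries the cyano group. In `[CH:8]#[C:3]c1ccncc1`, the 4-pyridyl member, C3 is bonded directly to a six-membered ring, at the ring carbon opposite the ring nitrogen, and that nitrogen stands four bonds from C3. As drawn, then, three members put a saturated carbon on C3, two of those three share the methylene, and the 4-pyridyl member puts an unsaturated ring carbon there.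

Two questions come up at once. How high is the barrier in each member? And does the reaction energy change along with it?

For the energies we fix the convention: here the level is ωB97M-V/def2-TZVP//B3LYP-D3(BJ)/def2-SVP in the gas phase, energies are told in electronic energy and a barrier is measured from the separated molecules, save where something else is named. Setting the difluoromethyl member beside the 4-pyridyl member, the barrier in electronic energy above the separated molecules at ωB97M-V/def2-TZVP//B3LYP-D3(BJ)/def2-SVP in the gas phase for the difluoromethyl member, 13.8 kcal/mol, is lower than that for the 4-pyridyl member, 16.3 kcal/mol. The two members with the methylene on C3 go side by side next, and the barrier in electronic energy above the separated molecules at ωB97M-V/def2-TZVP//B3LYP-D3(BJ)/def2-SVP in the gas phase for the (methoxycarbonyl)methyl member, 14.5 kcal/mol, and that for the cyanomethyl member, 15.3 kcal/mol, are about the same. Over all four members the calculation finds a range of 2.5 kcal/mol between the lowest and the highest value of the barrier in electronic energy above the separated molecules at ωB97M-V/def2-TZVP//B3LYP-D3(BJ)/def2-SVP in the gas phase in the series. Beside it stands a range of 2.6 kcal/mol between the lowest and the highest value of the barrier in electronic energy above the separated molecules at B3LYP-D3(BJ)/def2-SVP in the gas phase in the series.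

Now one quantity at a time. Does the reaction energy change from member to member along with the barrier? In rising order of the reaction energy in electronic energy between the separate, relaxed molecules of the two sides at ωB97M-V/def2-TZVP//B3LYP-D3(BJ)/def2-SVP in the gas phase: the difluoromethyl member, -53.6 kcal/mol, and the (methoxycarbonyl)methyl member, -52.7 kcal/mol, and the cyanomethyl member, -52.6 kcal/mol, about the same; the 4-pyridyl member, -49.9 kcal/mol.

Next we turn to the saddle point itself and to the two new bonds, C1-C3 and N6-C8. We need a measure for them, and by bond order is meant the Wiberg bond order in the IAO basis, at B3LYP-D3(BJ)/def2-SVP. Where on the path does the saddle point stand? The transition state is early in all four members. The two forming bonds have made 28% of their change in bond order on average at the transition state of the difluoromethyl member, and the two forming bonds have made 28% of their change in bond order on average at the transition state of the cyanomethyl member. The two remaining members go beside them: the two forming bonds have made 29% of their change in bond order on average at the transition state of the (methoxycarbonyl)methyl member, and the two forming bonds have made 29% of their change in bond order on average at the transition state of the 4-pyridyl member. We now open the 4-pyridyl member bond by bond: C1-C3 has made 25% of its change in bond order, and N6-C8 has made 32% of its change in bond order.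

How evenly do the two new bonds change across the series? In rising order of the synchronicity at the transition state: the 4-pyridyl member, 0.87; the (methoxycarbonyl)methyl member, 0.99, and the cyanomethyl member, 0.99, and the difluoromethyl member, 1.00, about the same. For the difluoromethyl group on C3, N6-C8 and C1-C3 are about equally far along at the transition state of the difluoromethyl member. The two alkynes with the methylene on C3 get a line each: N6-C8 and C1-C3 are about equally far along at the transition state of the (methoxycarbonyl)methyl member, and N6-C8 and C1-C3 are about equally far along at the transition state of the cyanomethyl member.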